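`C[S@:7](=[O:3])[S:9][CH2:2]c1ccoc1`

Which bonds change in this step, and what becomes of its barrier?

At the saddle point the reacting atoms form a ring of five: H2, C2, S9, S7 and O3. The reaction as drawn is `C[S@:7](=[O:3])[S:9][CH2:2]c1ccoc1>>C[S:7][OH:3].c1cc([CH:2]=[S:9])co1`. The step drawn here, read from left to right, is a syn elimination of a thiosulfinate over five centres, giving a thiocarbonyl compound and a sulfenic acid.

The reactant `C[S@:7](=[O:3])[S:9][CH2:2]c1ccoc1` is a single molecule with two directly bonded sulfur atoms at its centre. S7 bears a methyl group, a double bond to O3 and a single bond to S9, and it is drawn as a stereocentre. S9 has two neighbours, S7 and C2. C2 is a methylene carbon that bears H2, a second hydrogen and a furan ring, attached through a ring carbon one atom removed from the ring oxygen. One bond forms, H2-O3, and two break, H2-C2 and S9-S7. C2-S9 rises to a double bond, and S7-O3 drops to a single bond. Two molecules result. In `C[S:7][OH:3]`, the new H2-O3 bond gives a hydroxyl oxygen, and S7 has two neighbours, the methyl carbon and O3. In `[S:9]=[CH:2]c1ccoc1`, C2 bears one hydrogen and the furan ring, and S9 is a terminal sulfur on the new double bond.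

In this class one molecule passes through the saddle point; its barriers here are measured from the reactant at its lowest located minimum, at B3LYP-D3(BJ)/def2-SVP, on that level's own geometries and harmonic frequencies, the gas ideal at 1 atm, 298.15 K. From electronic to Gibbs free energy a barrier adds three changes: zero-point energy, thermal enthalpy, and entropy times minus the temperature. The electronic barrier of this step, 15.9 kcal/mol, becomes 12.4 kcal/mol in free energy: the correction amounts to -3.5 kcal/mol. Counted over 96 of the class's steps, the correction has a median of -3.2 kcal/mol; the middle four fifths reach from -4.1 kcal/mol to -2.8 kcal/mol; the step told here lies inside that range. Take 3.2 kcal/mol off a further step's electronic barrier to estimate its barrier in free energy; of the class's counted steps at least four in five lay within the margin, 0.9 kcal/mol. For this step the median correction gives 12.7 kcal/mol, the computed barrier 12.4 kcal/mol: a gap of 0.3 kcal/mol, inside the margin. The def2-SVP basis is too small for the bonds of oxidised sulfur. This step's electronic barrier is better taken from ωB97M-V/def2-TZVP, which on the same geometries gives 26.9 kcal/mol.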